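Start with the two partners as drawn. In `Cl[C:2](=[CH2:6])[CH:3]=[O:7]` the chlorine sits on C2, which carries the methylene end C6 on one side and the aldehyde carbon C3 with its oxygen O7 on the other. In `CCO[CH:9]=[CH2:5]` the ethoxy group sits on C9, and C5 is a plain methylene end. The product `CCO[C@H:9]1[O:7][CH:3]=[C:2](Cl)[CH2:6][CH2:5]1` is a six-membered ring holding one oxygen. To get there, C6-C5 forms and O7-C9 forms, C6-C2, C3-O7 and C5-C9 each drop to a single bond, and C2-C3 rises to a double bond. At the endo transition state the reacting atoms form a ring of six atoms.

How high is the barrier of this step, and how does the answer depend on what kind of number is quoted? A convention comes before any energy: the level is ωB97M-V/def2-TZVP//B3LYP-D3(BJ)/def2-SVP in the gas phase and the energies are given in electronic energy, unless something else is named; a barrier is counted from the separated molecules. On that footing the saddle point has a barrier in electronic energy above the separated molecules at ωB97M-V/def2-TZVP//B3LYP-D3(BJ)/def2-SVP in the gas phase that comes to 15.6 kcal/mol.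

Now the kind of energy. Zero-point energy is the vibrational energy that a molecule keeps even in its lowest state. With it included, one finds a barrier in electronic energy with zero-point energy above the separated molecules at ωB97M-V/def2-TZVP//B3LYP-D3(BJ)/def2-SVP in the gas phase that comes to 17.5 kcal/mol. The next kind is a barrier in enthalpy above the separated molecules at ωB97M-V/def2-TZVP//B3LYP-D3(BJ)/def2-SVP in the gas phase that comes to 16.8 kcal/mol. Then comes a barrier in free energy (harmonic, 1 atm) above the separated molecules at ωB97M-V/def2-TZVP//B3LYP-D3(BJ)/def2-SVP in the gas phase that comes to 30.2 kcal/mol. As for the size of that last move, going from electronic energy to free energy (harmonic, 1 atm) at B3LYP-D3(BJ)/def2-SVP in the gas phase raises the barrier, counted from the separated molecules, by 14.6 kcal/mol. Treating the low modes differently leads to a barrier in free energy (low modes after Grimme, 1 atm) above the separated molecules at ωB97M-V/def2-TZVP//B3LYP-D3(BJ)/def2-SVP in the gas phase that comes to 30.9 kcal/mol. With the other standard state as well, the result is a barrier in free energy (low modes after Grimme, 1 M) above the separated molecules at ωB97M-V/def2-TZVP//B3LYP-D3(BJ)/def2-SVP in the gas phase that comes to 29.0 kcal/mol.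

What do other levels make of the same geometries? Side by side, the barrier in electronic energy above the separated molecules in the gas phase, always with the saddle point and the minima on both sides as optimised at B3LYP-D3(BJ)/def2-SVP, comes to 8.2 kcal/mol at B3LYP-D3(BJ)/def2-SVP, 7.1 kcal/mol at B3LYP-D3(BJ)/6-31G(d), 11.7 kcal/mol at B3LYP-D3(BJ)/def2-TZVP, 11.8 kcal/mol at ωB97X-D/def2-SVP and 15.6 kcal/mol at ωB97M-V/def2-TZVP. Against the geometry's own level, in electronic energy in the gas phase, the change from B3LYP-D3(BJ)/def2-SVP to B3LYP-D3(BJ)/def2-TZVP//B3LYP-D3(BJ)/def2-SVP raises the barrier, counted from the separated molecules, by 3.5 kcal/mol. With the other functional, in electronic energy in the gas phase, the change from B3LYP-D3(BJ)/def2-SVP to ωB97X-D/def2-SVP//B3LYP-D3(BJ)/def2-SVP raises the barrier, counted from the separated molecules, by 3.7 kcal/mol.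

What does a surrounding medium do? For toluene, going from the gas phase to the SMD (solvation model based on density) continuum model of toluene at B3LYP-D3(BJ)/def2-SVP, in electronic energy, lowers the barrier, counted from the separated molecules, by 1.3 kcal/mol. For acetonitrile, going from the gas phase to the SMD (solvation model based on density) continuum model of acetonitrile at B3LYP-D3(BJ)/def2-SVP, in electronic energy, lowers the barrier, counted from the separated molecules, by 2.4 kcal/mol.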